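Right, pencils out, and look at the reaction as drawn: `C[C:7]#[N+:5][S-:3].CC(=O)O[C:4]1=[CH:2]CCC1>>CC(=O)O[C@@:4]12CCC[C@@H:2]1[S:3][N:5]=[C:7]2C`. Which bonds have to be made, and which have to give way? Two new bonds form, C7-C4 and S3-C2. On the alkene side, C4-C2 drops to a single bond. On the other partner, C7-N5 is a triple bond on the left and a double bond on the right. Now read the charges: the left-hand molecule carries a formal plus on N5 and a formal minus on S3, and the product has neither. What about the ring? In the product, S3 is bonded to C2, C7 to C4, and N5 links S3 with C7, so a five-membered ring closes, fused at C4-C2 to the carbon ring that was already there. C4 keeps its ester oxygen, and C7 keeps its methyl group.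

As drawn, from left to right, this step is a 1,3-dipolar cycloaddition of a nitrile sulfide to an alkene.

The saddle point and the minima on both sides were optimised at B3LYP-D3(BJ)/def2-SVP, and each of the other levels is a single point on those geometries. That leaves you three open questions. How high is the barrier at the geometry's own level? How far does the number differ at the other levels? And what does the reaction energy come to at each?

One convention comes before any number: barriers are counted from the separated molecules; unless something else is named they are given in electronic energy, in the gas phase, at B3LYP-D3(BJ)/def2-SVP.

Take the differences from the geometry's own level, starting with the level nearest to it in name. Here, in electronic energy in the gas phase, the change from B3LYP-D3(BJ)/def2-SVP to B3LYP/6-31G(d)//B3LYP-D3(BJ)/def2-SVP raises the barrier, counted from the separated molecules, by 11.3 kcal/mol.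

The next two levels share one basis set and have different functionals. For the first of them, in electronic energy in the gas phase, the change from B3LYP-D3(BJ)/def2-SVP to M06-2X/def2-TZVP//B3LYP-D3(BJ)/def2-SVP raises the barrier, counted from the separated molecules, by 7.2 kcal/mol. For the second, in electronic energy in the gas phase, the change from B3LYP-D3(BJ)/def2-SVP to ωB97M-V/def2-TZVP//B3LYP-D3(BJ)/def2-SVP raises the barrier, counted from the separated molecules, by 5.3 kcal/mol.

The last two levels carry one functional on two basis sets. With the split-valence basis, in electronic energy in the gas phase, the change from B3LYP-D3(BJ)/def2-SVP to ωB97X-D/def2-SVP//B3LYP-D3(BJ)/def2-SVP raises the barrier, counted from the separated molecules, by 4.6 kcal/mol. With the triple-zeta basis, in electronic energy in the gas phase, the change from B3LYP-D3(BJ)/def2-SVP to ωB97X-D/def2-TZVP//B3LYP-D3(BJ)/def2-SVP raises the barrier, counted from the separated molecules, by 7.7 kcal/mol.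

And the barriers themselves, in the same order? With the saddle point and the minima on both sides kept as optimised at B3LYP-D3(BJ)/def2-SVP, the barrier in electronic energy above the separated molecules in the gas phase comes to 6.5 kcal/mol at B3LYP-D3(BJ)/def2-SVP, 17.8 kcal/mol at B3LYP/6-31G(d), 13.8 kcal/mol at M06-2X/def2-TZVP, 11.9 kcal/mol at ωB97M-V/def2-TZVP, 11.2 kcal/mol at ωB97X-D/def2-SVP and 14.2 kcal/mol at ωB97X-D/def2-TZVP.

Now the far end of the path: what separates the two sides? The calculation arrives at a reaction energy in electronic energy between the separate, relaxed molecules of the two sides at B3LYP-D3(BJ)/def2-SVP in the gas phase that comes to -44.8 kcal/mol. Beside it stands a reaction energy in electronic energy between the separate, relaxed molecules of the two sides at B3LYP/6-31G(d)//B3LYP-D3(BJ)/def2-SVP in the gas phase that comes to -34.3 kcal/mol. The pair with the shared basis set gives a reaction energy in electronic energy between the separate, relaxed molecules of the two sides at M06-2X/def2-TZVP//B3LYP-D3(BJ)/def2-SVP in the gas phase that comes to -45.7 kcal/mol, and also a reaction energy in electronic energy between the separate, relaxed molecules of the two sides at ωB97M-V/def2-TZVP//B3LYP-D3(BJ)/def2-SVP in the gas phase that comes to -52.4 kcal/mol. For the last pair you have a reaction energy in electronic energy between the separate, relaxed molecules of the two sides at ωB97X-D/def2-SVP//B3LYP-D3(BJ)/def2-SVP in the gas phase that comes to -50.4 kcal/mol, and also a reaction energy in electronic energy between the separate, relaxed molecules of the two sides at ωB97X-D/def2-TZVP//B3LYP-D3(BJ)/def2-SVP in the gas phase that comes to -47.9 kcal/mol.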